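The forecaster's first thought, on seeing the structures, was to ask what joins to what in this drawing: `O=C1CC[N+:2](=[CH2:7])[N-:6]1.Fc1cc(F)cc([C:1]#[CH:8])c1>>O=C1CC[N:2]2[CH2:7][CH:8]=[C:1](c3cc(F)cc(F)c3)[N:6]12`. As drawn, from left to right, this step is a 1,3-dipolar cycloaddition of an azomethine imine to an alkyne. Partner A is `[CH2:7]=[N+:2]1CCC(=O)[N-:6]1`, which bears N2, N6 and C7, and partner B is `[CH:8]#[C:1]c1cc(F)cc(F)c1`, which bears C1 and C8. In the drawing, partner A carries a five-membered ring with a carbonyl group, and partner B carries a difluorophenyl group. Two bonds form, C7-C8 and N6-C1, while C7-N2 drops to a single bond and C8-C1 drops from a triple to a double bond.

The forecaster judged the methylene end C7 to be open and strongly electrophilic, with the positive charge on N2 kept within the imine fragment. It expected C8, the terminal alkyne carbon, to carry the larger share of the pi density and to be easy to reach. The forecaster reasoned that C7-C8 should be the more advanced contact at the transition state. In the forecaster's view the lone pair of N6 would be partly delocalized into the neighbouring carbonyl. The difluorophenyl group on C1 should bring conjugation that would have to be partly surrendered, so N6-C1 should trail behind C7-C8. The forecaster guessed a separate distance for each contact, expecting the tighter one at C7-C8. It argued that the linear alkyne carbons would have to bend, which would cost energy. The small and rigid dipole should keep that cost in check, and the forecaster guessed a figure for the barrier above the complex. The forecaster concluded that the transition state would be central, with the geometry roughly midway between the separated partners and the product.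

Now the calculation, one question at a time. What has to be known at the outset is how many stages the path has. The path runs in one stage. That leaves one saddle point to inspect, and the carbon-carbon contact comes up for examination. The optimised structure has C7-C8 at 2.11 Å at the transition state. The forecast of 2.20 Å for C7-C8 came out 0.09 Å too long, which counts as a hit. For scale, the new ring closes with C7-C8 at 1.51 Å at the product end of the path.

Then the nitrogen-carbon contact. The saddle point shows N6-C1 at 2.52 Å at the transition state. The forecast of 2.45 Å for N6-C1 came out 0.07 Å too short, which counts as a hit. At the other end stands N6-C1 at 1.40 Å at the product end of the path.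

A distance alone leaves a question open, and a second scale is needed. The bond orders are of Wiberg's kind, in the IAO basis and the charges are IAO charges, at B3LYP-D3(BJ)/def2-SVP. On that scale the saddle point has C7-C8 with a bond order of 0.38 at the transition state and N6-C1 with a bond order of 0.16. Inside the two partners stand C7-N2 with a bond order of 1.38 and C8-C1 with a bond order of 2.47. How far has each new bond come? C7-C8 has made 37% of its change in bond order, and N6-C1 has made 15% of its change in bond order. The calculation also assigns a synchronicity of 0.58 at the transition state. On average the two forming bonds stand at 26% of their change in bond order at the transition state. The blind forecast that the transition state would be central does not hold: the transition state is early.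

Does charge pass between the partners at this point? Partner A has given up 0.03 e of charge at the transition state, and partner B has taken up 0.03 e of charge at the transition state. The frontier orbitals come next, and the gap from the HOMO of partner A to the LUMO of partner B at B3LYP-D3(BJ)/def2-SVP, 4.7 eV, is smaller than the gap from the HOMO of partner B to the LUMO of partner A at B3LYP-D3(BJ)/def2-SVP, 5.3 eV.

What does the shape at the saddle point cost? Energies need a convention, and here unless something else is named, barriers are counted from the complex of the two partners and given in electronic energy, in the gas phase, at B3LYP-D3(BJ)/def2-TZVP//B3LYP-D3(BJ)/def2-SVP. The calculation asks for 10.7 kcal/mol of electronic energy to distort partner A into its transition-state shape at B3LYP-D3(BJ)/def2-SVP in the gas phase. Partner B requires 8.2 kcal/mol of electronic energy to distort partner B into its transition-state shape at B3LYP-D3(BJ)/def2-SVP in the gas phase. Against these stands an electronic interaction energy of -16.2 kcal/mol between the two distorted partners at the transition state at B3LYP-D3(BJ)/def2-SVP in the gas phase. The whole step comes with a reaction energy that comes to -42.8 kcal/mol between the minima at the two ends of the path, in electronic energy at B3LYP-D3(BJ)/def2-TZVP//B3LYP-D3(BJ)/def2-SVP in the gas phase.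

How high is the barrier itself? Level after level on the same structures (the saddle point and the minima on both sides, from B3LYP-D3(BJ)/def2-SVP), the barrier in electronic energy above the complex of the two partners in the gas phase reads 12.8 kcal/mol at B3LYP-D3(BJ)/def2-SVP, 11.0 kcal/mol at B3LYP/6-31G(d), 16.8 kcal/mol at ωB97M-V/def2-TZVP, 17.4 kcal/mol at ωB97X-D/6-311+G(d,p) and 14.6 kcal/mol at B3LYP-D3(BJ)/def2-TZVP. The blind forecast of 13.0 kcal/mol for the barrier in electronic energy above the complex of the two partners at B3LYP-D3(BJ)/def2-TZVP//B3LYP-D3(BJ)/def2-SVP in the gas phase came out 1.6 kcal/mol too low, which counts as a hit.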